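In `O=[C:6]=[C:3](F)F.COC[C:8]#[CH:7]>>COC[C:8]1=[CH:7][C:3](F)(F)[C:6]1=O`, C3 carries two fluorine atoms and is double-bonded to C6, and C6 carries the oxygen atom. At the other partner, C8 carries the methoxymethyl group, and C7 carries one hydrogen atom. As drawn, from left to right, this step is a [2+2] cycloaddition of a ketene with an alkyne to a cyclobutenone.

Which bonds change as drawn? C3-C7 and C6-C8 form. C3-C6 drops to a single bond. C8-C7 is drawn triple on the left and double on the right. The product is drawn with a ring of four carbon atoms.

How high is the saddle point on the way to that ring? What follows is electronic energy at ωB97M-V/def2-TZVP on geometries from B3LYP-D3(BJ)/def2-SVP in the gas phase, with each barrier counted from the separated molecules, wherever nothing else is named. On that footing, the step has a barrier of 8.3 kcal/mol above the separated molecules, in electronic energy at ωB97M-V/def2-TZVP//B3LYP-D3(BJ)/def2-SVP in the gas phase.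

Does that number stay put once the vibrations of the molecules enter? All the numbers from here on belong to one and the same saddle point. With zero-point energy included, the calculation arrives at a barrier of 8.7 kcal/mol above the separated molecules, in electronic energy with zero-point energy at ωB97M-V/def2-TZVP//B3LYP-D3(BJ)/def2-SVP in the gas phase. Enthalpy comes next, and the step then shows a barrier of 8.3 kcal/mol above the separated molecules, in enthalpy at ωB97M-V/def2-TZVP//B3LYP-D3(BJ)/def2-SVP in the gas phase.

What does the move to free energy bring? Treating every vibration as harmonic, the calculation places the saddle point at a barrier of 20.2 kcal/mol above the separated molecules, in free energy (harmonic, 1 atm) at ωB97M-V/def2-TZVP//B3LYP-D3(BJ)/def2-SVP in the gas phase.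

How do the soft vibrations enter? The treatment of low modes after Grimme places each vibration's entropy between that of a harmonic oscillator and that of a free rotor, with softer vibrations closer to the rotor, while zero-point energy and enthalpy stay harmonic. With this treatment, the step has a barrier of 21.1 kcal/mol above the separated molecules, in free energy (low modes after Grimme, 1 atm) at ωB97M-V/def2-TZVP//B3LYP-D3(BJ)/def2-SVP in the gas phase.

What remains open is the standard state. Taken at the molar standard state, the harmonic treatment yields a barrier of 18.3 kcal/mol above the separated molecules, in free energy (harmonic, 1 M) at ωB97M-V/def2-TZVP//B3LYP-D3(BJ)/def2-SVP in the gas phase. With the low modes after Grimme, the molar standard state yields a barrier of 19.2 kcal/mol above the separated molecules, in free energy (low modes after Grimme, 1 M) at ωB97M-V/def2-TZVP//B3LYP-D3(BJ)/def2-SVP in the gas phase.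

Where does the step lead?

The step ends with a -70.8 kcal/mol reaction energy between the minima at the two ends of the path, in electronic energy at ωB97M-V/def2-TZVP//B3LYP-D3(BJ)/def2-SVP in the gas phase.

The calculation also has a -69.4 kcal/mol reaction energy between the minima at the two ends of the path, in electronic energy at B3LYP-D3(BJ)/def2-SVP in the gas phase.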